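Question: for the step `[H]/[N:7]=[C:8](\C)[CH:4]=[CH2:2].O=[CH:6][NH2:11]>>C[C:8]1([NH2:7])[CH2:2][CH2:4]1.O=[C:6]=[NH:11]`, what does the barrier come to at each level of theory on one set of geometries?

At the saddle point the reacting atoms form a ring of eight: C4, H6, C6, N11, H11, N7, C8 and C2. Read round this ring, the drawn structures say what has to change. On the side of `[NH2:11][CH:6]=O`, C6-H6 breaks and N11-H11 breaks, while N11-C6 rises to a double bond, and this leaves `[NH:11]=[C:6]=O`. The two hydrogens pass to the other molecule: H6 goes to C4 as C4-H6 forms, and H11 goes to N7 as N7-H11 forms. In `[H]/[N:7]=[C:8](\C)[CH:4]=[CH2:2]`, C8-N7 drops to a single bond, C4-C2 drops to a single bond, and C8-C2 forms. C8, C2 and C4 are then joined in the three-membered ring of `CC1(N)CC1`. Three bonds form and two break in the same step.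

The saddle point and the minima on both sides were optimised at B3LYP-D3(BJ)/def2-SVP in the gas phase. Each of B3LYP/def2-SVP, M06-2X/def2-TZVP and ωB97M-V/def2-TZVP is a single point on those geometries. What happens to the barrier on going from the level of the geometries to each of the others? How high does it then stand? And how do the two sides of the reaction lie against each other at these levels?

As a convention, barriers are counted from the separated molecules; unless something else is named they are given in electronic energy, in the gas phase, at B3LYP-D3(BJ)/def2-SVP. The level of the geometries carries a dispersion term of its own, and the calculation separates it out: at B3LYP-D3(BJ)/def2-SVP, in electronic energy, the D3(BJ) dispersion term lowers the barrier, counted from the separated molecules, by 4.6 kcal/mol. Two levels remain, and both differ from the level of the geometries in functional and in basis set. Taking the first of them, going from B3LYP-D3(BJ)/def2-SVP to M06-2X/def2-TZVP//B3LYP-D3(BJ)/def2-SVP, in electronic energy in the gas phase, raises the barrier, counted from the separated molecules, by 11.3 kcal/mol. For the second, going from B3LYP-D3(BJ)/def2-SVP to ωB97M-V/def2-TZVP//B3LYP-D3(BJ)/def2-SVP, in electronic energy in the gas phase, raises the barrier, counted from the separated molecules, by 13.2 kcal/mol.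

The barriers themselves come in the same order of levels. In the calculation, on the geometries optimised at B3LYP-D3(BJ)/def2-SVP, the saddle point's and those of the minima on both sides, the barrier in electronic energy above the separated molecules in the gas phase comes to 54.3 kcal/mol at B3LYP-D3(BJ)/def2-SVP, 58.9 kcal/mol at B3LYP/def2-SVP, 65.7 kcal/mol at M06-2X/def2-TZVP and 67.6 kcal/mol at ωB97M-V/def2-TZVP.

The remaining question is the balance between `[H]/N=C(\C)C=C` with `NC=O` on one side and `CC1(N)CC1` with `N=C=O` on the other. The calculation finds a reaction energy in electronic energy between the separate, relaxed molecules of the two sides at B3LYP-D3(BJ)/def2-SVP in the gas phase that comes to 3.2 kcal/mol. Beside it stands a reaction energy in electronic energy between the separate, relaxed molecules of the two sides at B3LYP/def2-SVP//B3LYP-D3(BJ)/def2-SVP in the gas phase that comes to 3.4 kcal/mol. Next comes a reaction energy in electronic energy between the separate, relaxed molecules of the two sides at M06-2X/def2-TZVP//B3LYP-D3(BJ)/def2-SVP in the gas phase that comes to -1.5 kcal/mol. Closing the series is a reaction energy in electronic energy between the separate, relaxed molecules of the two sides at ωB97M-V/def2-TZVP//B3LYP-D3(BJ)/def2-SVP in the gas phase that comes to 0.7 kcal/mol.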